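In `C=C/[CH:1]=[N+:5](/C)[O-:3].CS(=O)(=O)[C:6]#[N:4]>>C=C[C@H:1]1[N:5](C)[O:3][C:6](S(C)(=O)=O)=[N:4]1`, the bonds to be made are C1-N4 and O3-C6. As drawn, from left to right, this step is a 1,3-dipolar cycloaddition of a nitrone to a nitrile.

Which atoms carry these bonds? In the nitrone, C1 is the carbon of the carbon-nitrogen double bond, and it bears one hydrogen and a vinyl group. Its partner N5 bears a methyl group and O3. As drawn, N5 has the formal positive charge and O3 the formal negative charge. In the nitrile, C6 bears a methylsulfonyl group and is joined to N4 by a triple bond. N4 stands at the end of the molecule and bears nothing else.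

Which end meets which? C1 of the nitrone meets N4 of the nitrile, and O3 of the nitrone meets C6. C1 and O3 are the two outer atoms of the chain C1, N5, O3, while N4 and C6 are the two atoms of the triple bond. At the saddle point, the reacting atoms form a ring of five atoms.

What becomes of the bonds already there? C1-N5 drops to a single bond. N4-C6 passes from a triple bond to a double bond. No drawn bond breaks.

What is new in the product? It holds a five-membered ring of C1, N5, O3, C6 and N4, closed by the two new bonds. C1 now bears its hydrogen, its vinyl group, N5 and N4, and it is a stereocentre. N5 and O3 carry no formal charge. C6 still bears the methylsulfonyl group.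

Barriers from the separated molecules, in electronic energy, in the gas phase, on geometries optimised at B3LYP-D3(BJ)/def2-SVP. -1.3 kcal/mol: by so much this step's barrier moves from M06-2X/def2-TZVP, 7.8 kcal/mol, to ωB97M-V/def2-TZVP, 6.5 kcal/mol. The class's own record, 36 steps computed alike: a median move of -1.3 kcal/mol, eight of ten from -1.6 kcal/mol to -0.9 kcal/mol: this step lies inside that span. In eight of ten or more of these steps the class's median, added to the barrier at M06-2X/def2-TZVP, gave the barrier at ωB97M-V/def2-TZVP to within 0.4 kcal/mol: on a next step of the class computed alike allow for that much. For this step too the sum came within the allowance: 6.5 kcal/mol, 0.0 kcal/mol from its barrier at ωB97M-V/def2-TZVP; taken as it is, the barrier at M06-2X/def2-TZVP misses that at ωB97M-V/def2-TZVP by 1.3 kcal/mol; this step is itself among the 36 steps counted.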